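`C[C:4](C)=[N+:7](c1ccc(Br)cc1)[BH3-:1]`

Start with the groups on the reacting atoms in this drawing, two methyl groups on C4 and a bromophenyl ring on N7: `C[C:4](C)=[N+:7](c1ccc(Br)cc1)[BH3-:1]>>C[CH:4](C)[N:7](c1ccc(Br)cc1)[BH2:1]`. The step drawn here, read from left to right, is a hydride shift from boron to carbon in the Lewis adduct of a borane and an imine. The step starts from the Lewis adduct of the borane and the imine, and the B-N bond stays; the saddle point and the path are computed here for that adduct alone, in the gas phase.

What else can you read off the left side? C4 has a double bond to N7, and N7 bears a formal positive charge. B1 is bonded to N7, holds three hydrogens, H1 among them, and bears a formal negative charge. On the ring, the bromine stands para to N7. Where do the two partners of the shift sit? H1 stands on B1 and C4 stands on N7, and the chain of drawn bonds from H1 to C4 runs through B1 and N7.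

Which bonds change, then? B1-H1 breaks, H1-C4 forms, and C4-N7 drops to a single bond. And the product? Both formal charges are gone: N7 and B1 are neutral as drawn, B1 holds two hydrogens, and C4 now bears the former H1 on a saturated carbon.

The two barriers are taken from the reactant at its lowest located minimum; one level serves throughout, B3LYP-D3(BJ)/def2-SVP in the gas phase, for geometries and harmonic frequencies too; in this class one molecule passes through the saddle point. A barrier with zero-point energy is the electronic barrier plus the change in the energy that vibrations retain at absolute zero. A barrier of 24.6 kcal/mol with zero-point energy stands beside this step's electronic barrier of 25.3 kcal/mol: the correction is -0.7 kcal/mol. Four in five corrections among 108 counted steps of this class fall between -1.7 kcal/mol and -0.9 kcal/mol; the median is -1.4 kcal/mol; the step told here lies over that range. With 1.4 kcal/mol taken off, the electronic barrier met the barrier with zero-point energy within 0.5 kcal/mol in at least four of five counted steps; the same serves for a further step of the class. Checked on this step itself: 23.9 kcal/mol from the rule, 24.6 kcal/mol from the calculation, a distance of 0.7 kcal/mol, outside the margin.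

How often such an estimate holds was counted on some computed cases of the class; for further cases it may hold less often.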